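I start with what the forecaster had in hand. It saw the structures, the bonds that change, the level, the medium and the question. It saw no number of the calculation. I write the reaction down: `C1CC[CH:1]=[N+:7]([O-:5])C1.CCOC[C:4]#[CH:8]>>CCOC[C:4]1=[CH:8][O:5][N:7]2CCCC[C@@H:1]21`. As drawn, from left to right, this step is a 1,3-dipolar cycloaddition of a nitrone to an alkyne. Partner A is `[O-:5][N+:7]1=[CH:1]CCCC1`, which bears C1, O5 and N7, and partner B is `[CH:8]#[C:4]COCC`, which bears C4 and C8.

I read the drawing and commit to it. Partner A is a six-membered ring. C1 is the ring carbon with the double bond to N7. N7 carries the formal plus charge, and O5 on it carries the formal minus charge. In partner B, C4 is the internal alkyne carbon and bears the ethoxymethyl group. C8 is the terminal carbon and bears a hydrogen. Two bonds form: C1-C4 and O5-C8. A ring of five atoms closes through C1, C4, C8, O5 and N7. C1-N7 drops to a single bond. C4-C8 is drawn triple in partner B and double in the product.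

Now the forecaster's reasoning. The forecaster judged the ethoxymethyl group to be a weak substituent. It reasoned that this group would neither conjugate with the triple bond nor polarize it strongly. The forecaster expected the filled orbital of the nitrone and the empty orbital of the alkyne to govern the interaction. It reasoned that bending the alkyne carbons would add a penalty. It expected the lost translational and rotational freedom to count in the free energy as well, and it guessed a barrier from all that. The forecaster mistook C1 for the more nucleophilic end, which in a nitrone is the oxygen. It expected C1-C4 to be somewhat more developed than O5-C8 at the transition state, and it guessed a length for each. The forecaster reasoned that the step would be strongly exergonic. It expected an early transition state, with both forming bonds still long.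

I turn to the calculation and take the energy. Unless something else is named, barriers are counted from the separated molecules and given in free energy (harmonic, 1 M), in the gas phase, at ωB97M-V/def2-TZVP//B3LYP-D3(BJ)/def2-SVP. I break the climb into parts: the 10.7 kcal/mol of electronic energy to distort partner A, the 10.7 kcal/mol of electronic energy to distort partner B and the electronic interaction energy of -16.1 kcal/mol between them add up to the barrier of 5.3 kcal/mol in electronic energy above the separated molecules at B3LYP-D3(BJ)/def2-SVP in the gas phase. Then the free energy, level by level: one set of structures, the saddle point and the minima on both sides as optimised at B3LYP-D3(BJ)/def2-SVP, gives a barrier in free energy (harmonic, 1 M) above the separated molecules in the gas phase of 17.6 kcal/mol at B3LYP-D3(BJ)/def2-SVP, 19.3 kcal/mol at M06-2X/6-31G(d), 16.4 kcal/mol at PBE0-D3(BJ)/def2-SVP, 24.5 kcal/mol at ωB97X-D/def2-TZVP and 22.7 kcal/mol at ωB97M-V/def2-TZVP. The blind forecast of 28.0 kcal/mol for the barrier in free energy (harmonic, 1 M) above the separated molecules at ωB97M-V/def2-TZVP//B3LYP-D3(BJ)/def2-SVP in the gas phase lies 5.3 kcal/mol over the calculated value. The step as a whole has a reaction energy that comes to -32.6 kcal/mol between the separate, relaxed molecules of the two sides, in free energy (harmonic, 1 M) at ωB97M-V/def2-TZVP//B3LYP-D3(BJ)/def2-SVP in the gas phase.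

Now the geometry. Where does the path take the two contacts? It closes with a C1-C4 distance of 1.52 Å at the product end of the path and an O5-C8 distance of 1.37 Å. I go back to the saddle point, which has a single imaginary frequency of 370i cm-1. The carbon-carbon contact comes next, with a C1-C4 distance of 2.26 Å at the transition state. The forecast of 2.20 Å for C1-C4 is 0.06 Å shorter than the calculated value and counts as a hit. The oxygen end of the new ring has an O5-C8 distance of 2.06 Å. The forecast of 2.32 Å for O5-C8 is 0.26 Å longer than the calculated value.

One question remains: how far along is the saddle point? I need a measure for that. By bond order is meant the Wiberg bond order in the IAO basis, by charge the IAO charge, at B3LYP-D3(BJ)/def2-SVP. The bonds from the reactants show a C1-N7 bond order of 1.39 at the transition state, a C4-C8 bond order of 2.48 and an O5-N7 bond order of 1.21. The new bonds show a C1-C4 bond order of 0.30 and an O5-C8 bond order of 0.34. The guess that C1-C4 would be the more developed bond does not hold on these numbers: O5-C8 is shorter and slightly higher in bond order. On average the two forming bonds stand at 31% of their change in bond order. The blind forecast that the transition state would be early holds: the transition state is early.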